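On seeing `CC(C)[C:5](C(C)C)([SiH3:6])[C:9]#[N:1]>>CC(C)[C:5](C(C)C)=[C:9]=[N:1][SiH3:6]`, the forecaster thought first about how silicon could get from C5 to N1 across C9. The step drawn here, read from left to right, is a 1,3 shift of silicon from carbon to nitrogen in alpha-silyl nitriles. The drawing fixes what has to change: Si6-C5 breaks, Si6-N1 forms, C5-C9 gains double-bond character and C9-N1 drops to a double bond. C5 carries two isopropyl groups beside the silyl and cyano groups. Two things have to be known next: what this move costs, and what its saddle point looks like.

The forecaster pictured a four-centre arrangement with silicon bridging C5 and N1 over C9. It reasoned that silicon tolerates such bridging better than carbon, and it judged that no radical or ionic intermediate would be needed. The nitrile would have to bend strongly, so a barrier should remain.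

What might the substituents do to that barrier? The forecaster argued that moving silicon away from the two isopropyl groups would lower the barrier somewhat. It thought that these alkyl groups would also support the new double bond at C5. The unsubstituted silyl group should offer little electronic push. The forecaster judged the barrier by weighing these items against each other.

And the saddle point? The forecaster expected the silicon-carbon bond to be stretched well beyond its normal length and the silicon-nitrogen bond to be partly made. It assumed that making and breaking at silicon would run roughly in step. Reactant and product should be of comparable stability, and both bonds should have come equally far, so the forecaster concluded that the transition state would be central.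

Each of these claims needs its own number, and energy comes first. What follows is enthalpy at PBE0-D3(BJ)/def2-TZVP on geometries from B3LYP-D3(BJ)/def2-SVP in the gas phase, with each barrier counted from the reactant at its lowest located minimum, wherever nothing else is named. For the overall balance of the step, the calculation gives a 3.5 kcal/mol reaction energy at PBE0-D3(BJ)/def2-TZVP//B3LYP-D3(BJ)/def2-SVP in the gas phase, in enthalpy, between the reactant and the product, each at its lowest located minimum. At this level the step is somewhat more uphill than the guess of comparable stability suggested. How high is the pass between the two ends? The saddle point comes with a barrier of 44.5 kcal/mol at PBE0-D3(BJ)/def2-TZVP//B3LYP-D3(BJ)/def2-SVP in the gas phase, in enthalpy, above the reactant at its lowest located minimum. The blind forecast of 33.0 kcal/mol for the barrier in enthalpy above the reactant at its lowest located minimum at PBE0-D3(BJ)/def2-TZVP//B3LYP-D3(BJ)/def2-SVP in the gas phase lies 11.5 kcal/mol under the calculated value.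

Now the geometry, starting with the bond that has to go. The starting structure has Si6-C5 measuring 1.95 Å at the reactant end of the path. What remains of that contact at the top of the climb? The optimised saddle point has Si6-C5 measuring 2.45 Å at the transition state. The forecast of 2.40 Å for Si6-C5 is 0.05 Å shorter than the calculated value and counts as a hit.

The same question applies to the bond on the far side of silicon. Here the calculation has Si6-N1 measuring 2.17 Å. The forecast of 2.02 Å for Si6-N1 is 0.15 Å shorter than the calculated value and counts as a hit. The account of this bond closes with Si6-N1 measuring 1.76 Å at the product end of the path.

Distances alone leave open what each contact is worth as a bond, so a second measure is needed. Bond orders are Wiberg bond orders in the IAO basis and charges are IAO charges, at B3LYP-D3(BJ)/def2-SVP. The saddle point carries Si6-N1 with a bond order of 0.25 at the transition state and Si6-C5 with a bond order of 0.25. The cyano unit between them has C5-C9 with a bond order of 1.30 and C9-N1 with a bond order of 2.25.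

What does the migrating atom carry on its way? Silicon has 0.61 e on Si6 at the reactant end of the path and 0.82 e on Si6 at the transition state. Its destination, N1, has -0.26 e on N1 at the reactant end of the path and -0.38 e on N1 at the transition state.

One question remains: where on the path does the saddle point stand? Si6-N1 has made 27% of its change in bond order, and Si6-C5 has made 74% of its change in bond order. The two forming and breaking bonds have made 50% of their change in bond order on average, with a synchronicity of 0.53 at the transition state. By the change in bond order, breaking is well ahead of making, so the guess that the two would run roughly in step and come equally far does not hold. Along the path the bonds change in one stage. On the position of the transition state, the blind forecast that the transition state would be central holds: the saddle point is central.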